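Which bonds have to be made and broken between the labelled atoms of `N#CC[C:1](=[O:5])[SiH3:3]>>N#CC[C:1][O:5][SiH3:3]`?

The step drawn here, read from left to right, is a 1,2-shift of silicon from carbon to oxygen in an acylsilane.

On the product side Si3-O5 is a new bond, and Si3-C1 is gone. C1-O5, drawn double on the left, drops to a single bond.

What is the molecule on the left? It is an acylsilane with C1 as its carbonyl carbon and O5 as its carbonyl oxygen. Si3 is a silicon atom bearing three hydrogens and is bonded directly to C1. The carbonyl carbon C1 also bears a methylene group, and that methylene group carries the cyano group.

What is the molecule on the right? It is a neutral carbene, with C1 as the carbene carbon. C1 is drawn with two bonds, no hydrogen and no formal charge.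

Where does O5 stand in that product? It is a two-coordinate oxygen bridging C1 and Si3, with a single bond to each.

The two reaction energies told here are taken between the reactant and the product, each at its lowest located minimum, as the product side's energy less the reactant side's; energies, geometries and harmonic frequencies alike come from B3LYP-D3(BJ)/def2-SVP, gas phase; the class is one in which one molecule becomes another.

This step's reaction energy is 34.4 kcal/mol in electronic energy and 33.9 kcal/mol with zero-point energy: a correction of -0.5 kcal/mol.

The correction is a change in zero-point energy, the energy that every vibration keeps even at absolute zero: no molecule is gained or lost here, so the correction reflects stiffer or softer vibrations, not more or fewer of them.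

Class aside, over 14,077 computed steps in which one molecule becomes another, none larger than 26 non-hydrogen atoms, 0.0 kcal/mol is the median correction, and from -0.9 kcal/mol to +1.8 kcal/mol lie four in five; a step of an unknown class can go by its electronic reaction energy alone, give or take 1.8 kcal/mol.

Set apart as this class, 105 counted steps show a median correction of -0.7 kcal/mol, with -0.9 kcal/mol to -0.3 kcal/mol for four in five; the step told here stands inside that range.

The reaction energy with zero-point energy of a further step of this class is estimated by its electronic reaction energy less 0.7 kcal/mol, the margin being 0.4 kcal/mol, as far as that range reaches from the median; the margins told here describe the correction's spread, not the reaction energy's accuracy.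

Worked on this step, the rule by the count of molecules keeps 34.4 kcal/mol; computed: 33.9 kcal/mol; 0.5 kcal/mol apart, inside the count's margin of 1.8 kcal/mol.

By the class's median, 34.4 kcal/mol less 0.7 kcal/mol, the estimate for this step is 33.7 kcal/mol: a gap of 0.2 kcal/mol to the computed 33.9 kcal/mol, inside the class's margin of 0.4 kcal/mol; here the class's rule comes nearer.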